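In `N#CC[N:9]=[N+:5]=[N-:6].COC(C[C:4]#[CH:2])OC>>COC(C[c:4]1[n:9](CC#N)[n:5][n:6][cH:2]1)OC`, N9 of the azide carries a cyanomethyl group, and N5 and N6 complete the azide chain. At the other partner, the alkyne carbon C2 bears a hydrogen, while C4 bears a methylene group attached to a carbon with two methoxy groups. As drawn, from left to right, this step is a 1,3-dipolar cycloaddition of an azide to an alkyne. The new bonds are N9-C4 and N6-C2. The product, `COC(Cc1cnnn1CC#N)OC`, contains a five-membered ring of three nitrogen atoms and two carbon atoms.

Which number is the barrier of this one saddle point? How high is it, from which starting point is it counted, and how far does it move when that starting point, the level of theory or the medium changes? Unless something else is named, an energy here is an electronic energy at ωB97M-V/def2-TZVP on geometries from B3LYP-D3(BJ)/def2-SVP in the gas phase and a barrier is counted from the separated molecules. This saddle point carries a 17.8 kcal/mol barrier at ωB97M-V/def2-TZVP//B3LYP-D3(BJ)/def2-SVP in the gas phase, in electronic energy, above the separated molecules.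

The separated molecules are one possible zero; the complex of the two partners, the minimum at the reactant end of the path, is another. The same saddle point carries a 22.2 kcal/mol barrier at ωB97M-V/def2-TZVP//B3LYP-D3(BJ)/def2-SVP in the gas phase, in electronic energy, above the complex of the two partners. Counted from the complex of the two partners the barrier in electronic energy at B3LYP-D3(BJ)/def2-SVP in the gas phase is 6.1 kcal/mol higher than counted from the separated molecules. The depth of the complex is no sharp number here: in a double-zeta basis close partners borrow each other's basis functions, and that lowers both the complex and the transition state by a few kcal/mol against the separated molecules.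

The next question concerns the level of theory, with the geometries left unchanged. Side by side, one set of structures, the saddle point and the minima on both sides as optimised at B3LYP-D3(BJ)/def2-SVP, gives a barrier in electronic energy above the separated molecules in the gas phase of 11.8 kcal/mol at B3LYP-D3(BJ)/def2-SVP, 10.1 kcal/mol at B3LYP-D3(BJ)/6-31G(d), 17.8 kcal/mol at M06-2X/6-311+G(d,p), 12.0 kcal/mol at PBE0-D3(BJ)/def2-SVP and 17.8 kcal/mol at ωB97M-V/def2-TZVP. Three of the other levels can be set against the level of the geometries one at a time. In one case, in electronic energy in the gas phase, the change from B3LYP-D3(BJ)/def2-SVP to B3LYP-D3(BJ)/6-31G(d)//B3LYP-D3(BJ)/def2-SVP lowers the barrier, counted from the separated molecules, by 1.7 kcal/mol. In another, in electronic energy in the gas phase, the change from B3LYP-D3(BJ)/def2-SVP to M06-2X/6-311+G(d,p)//B3LYP-D3(BJ)/def2-SVP raises the barrier, counted from the separated molecules, by 6.0 kcal/mol. In a third, in electronic energy in the gas phase, the change from B3LYP-D3(BJ)/def2-SVP to PBE0-D3(BJ)/def2-SVP//B3LYP-D3(BJ)/def2-SVP moves the barrier, counted from the separated molecules, by 0.2 kcal/mol: the two values count as about the same.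

Four continuum models come last. In the first, the barrier, counted from the separated molecules, rises by 2.5 kcal/mol on the way from the gas phase into a conductor-like polarizable continuum model of acetonitrile, at B3LYP-D3(BJ)/def2-SVP, in electronic energy. In the second, the barrier, counted from the separated molecules, rises by 1.4 kcal/mol on the way from the gas phase into the SMD (solvation model based on density) continuum model of acetonitrile, at B3LYP-D3(BJ)/def2-SVP, in electronic energy. In the third, the barrier, counted from the separated molecules, rises by 1.4 kcal/mol on the way from the gas phase into a conductor-like polarizable continuum model of toluene, at B3LYP-D3(BJ)/def2-SVP, in electronic energy. In the fourth, the barrier, counted from the separated molecules, moves by 0.3 kcal/mol on the way from the gas phase into the SMD (solvation model based on density) continuum model of toluene, at B3LYP-D3(BJ)/def2-SVP, in electronic energy: the two values count as about the same.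

What remains is where the step leads, at the product end of the path. The step has a -70.5 kcal/mol reaction energy at ωB97M-V/def2-TZVP//B3LYP-D3(BJ)/def2-SVP in the gas phase, in electronic energy, between the minima at the two ends of the path. The path shows a -70.1 kcal/mol reaction energy at B3LYP-D3(BJ)/def2-SVP in the gas phase, in electronic energy, between the minima at the two ends of the path.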